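`C1C[N+:2]([O-:8])=[CH:9]C1.C/[CH:6]=[CH:5]/C>>C[C@@H:6]1[C@@H:9]2CCC[N:2]2[O:8][C@H:5]1C`

`C1C[N+:2]([O-:8])=[CH:9]C1.CO/[CH:5]=[CH:6]/C>>CO[C@H:5]1[O:8][N:2]2CCC[C@@H:9]2[C@@H:6]1C`

The two reactions drawn here belong to one class: read from left to right, each is a 1,3-dipolar cycloaddition of a nitrone to an alkene.

Same in both: the nitrone is `[O-:8][N+:2]1=[CH:9]CCC1`, a five-membered ring in which N2 carries O8 and is double-bonded to C9, with a formal plus charge on N2 and a formal minus charge on O8. Three methylene carbons complete the ring between C9 and N2. Also the same: the alkene carbons C5 and C6, joined by a double bond, trans as drawn, with a methyl group on C6. In each member two bonds form, C9-C6 and O8-C5. C9-N2 drops to a single bond, and C6-C5 drops to a single bond. No bond breaks as drawn. The one change is the group on C5: the methyl member has a methyl group there, in `C/[CH:6]=[CH:5]/C`, and the methoxy member has a methoxy group, attached through its oxygen, in `C/[CH:6]=[CH:5]/OC`. C5 is an atom that gains a bond, the one to O8, and the changed group stands directly on it. Each product has a new five-membered ring of O8, N2, C9, C6 and C5, fused to the nitrone's ring along C9-N2: `C[C@H]1[C@H](C)ON2CCC[C@@H]12` for the methyl member, `CO[C@H]1ON2CCC[C@@H]2[C@@H]1C` for the methoxy member.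

No structure is optimised anew in the solvent model: the geometries are the gas-phase ones; every barrier below is an electronic energy at B3LYP-D3(BJ)/def2-SVP; both members' barriers are counted from the separated molecules; which barrier is the lower is said only for gaps over 1.0 kcal/mol.

In the gas phase one finds a barrier of 9.4 kcal/mol for the methyl member and of 7.8 kcal/mol for the methoxy member: the two lie 1.6 kcal/mol apart, and the methoxy member has the lower barrier.

In a conductor-like polarizable continuum model of acetonitrile the barrier is 12.7 kcal/mol for the methyl member and 11.5 kcal/mol for the methoxy member: the two lie 1.2 kcal/mol apart, and the methoxy member has the lower barrier.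

Going from the gas phase to the conductor-like model of acetonitrile, the barrier of the methyl member moves by +3.3 kcal/mol, that of the methoxy member by +3.7 kcal/mol: the gap (the methoxy member's barrier less the methyl member's) goes from -1.6 kcal/mol to -1.2 kcal/mol and so moves by 0.4 kcal/mol.

Across 211 counted pairs of 286 reactions in this class, the same change of medium moves a barrier by 3.0 kcal/mol in the median and a pair's gap by 0.5 kcal/mol, sizes without sign; eight of ten gaps move by 1.0 kcal/mol or less; among the 136 pairs with a called gap in the gas phase the order is the same in the conductor-like model of acetonitrile for 115, the other way round for 2 and too close to call for 19; this pair is among those counted.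

Turning to a further pair of the class, the gap in the conductor-like model of acetonitrile is usually found within 1.0 kcal/mol of the gap in the gas phase; a single barrier is another matter: its median move, 3.0 kcal/mol, is at least twice the gap's, 0.5 kcal/mol; how true the continuum model is lies outside these numbers.

Here the gap moves by 0.4 kcal/mol, which is within the allowance of 1.0 kcal/mol; the pair's order holds: the methoxy member has the lower barrier in the gas phase and in the conductor-like model of acetonitrile.

How often such an estimate holds was counted on some computed cases of the class; for further cases it may hold less often.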